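`CC[CH:5]=[N+:1]=[N-:6].COC(=O)[C:2]#[C:4]C(F)(F)F`

Let us draw the ring of five atoms in which everything happens: C5, N1 and N6 from one molecule, C4 and C2 from the other. The three-atom part belongs to `CC[CH:5]=[N+:1]=[N-:6]`, where C5 carries an ethyl group and a hydrogen, N1 holds the formal positive charge in the middle and N6 the formal negative charge at the end. The two-atom part is the triple bond of `COC(=O)[C:2]#[C:4]C(F)(F)F`, with the methyl ester group on C2 and the trifluoromethyl group on C4. Written out in one line, we have `CC[CH:5]=[N+:1]=[N-:6].COC(=O)[C:2]#[C:4]C(F)(F)F>>CC[C@@H:5]1[N:1]=[N:6][C:4](C(F)(F)F)=[C:2]1C(=O)OC`.

Now we read the bond changes off the drawing. C5-C2 forms, and N6-C4 forms, so the chain of three atoms and the two alkyne carbons close up into a five-membered ring. Inside that ring the alkyne bond C2-C4 drops to a double bond, and C5-N1 drops to a single bond. The product `CC[C@@H:5]1[N:1]=[N:6][C:4](C(F)(F)F)=[C:2]1C(=O)OC` keeps the ester group on C2 and the trifluoromethyl group on C4, and C5 has become a stereocentre bearing ethyl, hydrogen, N1 and C2.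

What do we want to know? How many stages does the path have? Where on it does the transition state lie? How high is the barrier? And where do the two new bonds stand at either end of the stretch in which the bonds change?

We need two conventions on the board. For anything about bonding, bond orders are Wiberg bond orders in the IAO basis and charges are IAO charges. For anything about energy, energies are given in electronic energy at B3LYP-D3(BJ)/def2-SVP in the gas phase, unless something else is named, and a barrier is counted from the complex of the two partners.

The shape of the path comes as a plain statement from the calculation: the path has a single stage.

We begin at the reactant end and look at the two gaps that have to close, the carbon-carbon one and the nitrogen-carbon one. 3% into the stretch of the path in which the bonds change, the electronic energy at B3LYP-D3(BJ)/def2-SVP in the gas phase stands at 4.9 kcal/mol above the complex of the two partners; C5-C2 is 2.71 Å long (bond order 0.07), N6-C4 is 2.57 Å long (0.08).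

Next we look for the top. In the computed path the transition state lies at 34% of the stretch of the path in which the bonds change, and judged by how far the bond changes have come, the transition state is early. Its height is a barrier of 8.8 kcal/mol in electronic energy above the complex of the two partners at B3LYP-D3(BJ)/def2-SVP in the gas phase. Beside it we write the single-point value on the same geometry, a barrier of 9.2 kcal/mol in electronic energy above the complex of the two partners at ωB97M-V/def2-TZVP//B3LYP-D3(BJ)/def2-SVP in the gas phase.

Beyond the top, the thing to watch is the midpoint of each new bond. For the carbon-carbon bond, C5-C2 is half changed at 52% of the stretch of the path in which the bonds change. For the nitrogen-carbon bond, N6-C4 is half changed at 58% of that stretch.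

Finally we move toward the product end and look again at the same two distances and at the energy. 74% into the stretch of the path in which the bonds change, the electronic energy at B3LYP-D3(BJ)/def2-SVP in the gas phase stands at 14.6 kcal/mol below the complex of the two partners; C5-C2 is 1.78 Å long (bond order 0.81), N6-C4 is 1.80 Å long (0.76).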